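`C[c:1]1[n:6][n:4][cH:2][n:11][n:9]1.C[CH:5]=[CH2:3]>>C[C@:1]12[N:6]=[N:4][C@H:2]([N:11]=[N:9]1)[CH2:3][C@@H:5]2C`

`C[c:1]1[n:6][n:4][cH:2][n:11][n:9]1.[CH2:5]=[CH2:3]>>C[C@@:1]12[N:6]=[N:4][C@@H:2]([N:11]=[N:9]1)[CH2:3][CH2:5]2`

Taken from left to right as drawn, each of the two reactions is a Diels-Alder reaction of an azine with an alkene or allene.

Both reactions start from the same six-membered ring, closed by C1, N6, N4, C2, N11 and N9, with a methyl group on C1 and a hydrogen on C2. In both, the partner is an alkene whose C5 and C3 are joined by a double bond, and C3 carries two hydrogens. The left-hand side of each reaction holds these two molecules. The right-hand side holds one molecule, in which C1 and C2 are linked by three bridges of two atoms each: N6 and N4, N9 and N11, C5 and C3. The new bonds on the right-hand side are C1-C5 and C2-C3, in both members. C5-C3 drops to a single bond. Within the six-membered ring, N6-N4 and N9-N11 rise to double bonds, while C1-N6, C1-N9, N4-C2 and N11-C2 drop to single bonds. The one group that is changed sits on C5, an atom whose bonds change: the methyl member carries a methyl group there, the hydrogen member a hydrogen. On the right-hand side the same group stands on C5, which is now bonded to C1 and C3.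

The reaction energies compared are electronic ones, for the gas phase; either member's reaction energy is a difference between the separate, relaxed molecules of the two sides: right-hand side less left-hand side; the four numbers rest on the structures optimised at B3LYP-D3(BJ)/def2-SVP; a difference of 1.0 kcal/mol or less is too close to call; above that, the lower reaction energy is the more negative or less positive one.

At B3LYP/def2-SVP, -13.9 kcal/mol is computed as the reaction energy of the methyl member, -18.1 kcal/mol as that of the hydrogen member, so that the hydrogen member lies 4.2 kcal/mol lower.

The methyl member has a reaction energy of -22.6 kcal/mol at B3LYP-D3(BJ)/def2-SVP, the hydrogen member one of -24.9 kcal/mol; the difference comes to 2.3 kcal/mol, and the lower value belongs to the hydrogen member.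

The hydrogen member's reaction energy less the methyl member's equals the energy of an exchange on paper, in which the hydrogen member's reaction runs forwards and the methyl member's backwards.

As the level changes, the methyl member's reaction energy shifts by -8.7 kcal/mol, the hydrogen member's by -6.8 kcal/mol; the difference between the two changes by 1.9 kcal/mol, from -4.2 kcal/mol to -2.3 kcal/mol.

In this class, where 319 pairs of 277 reactions are counted, a pair's difference changes by a median of 1.0 kcal/mol, against 10.3 kcal/mol for a reaction energy alone, both as sizes; in eight pairs out of ten the change is 2.0 kcal/mol or less; of 261 pairs with a lower member at B3LYP/def2-SVP, that member is still the lower at B3LYP-D3(BJ)/def2-SVP in 209, the other one in 1, and the call is too close in 51; this pair was itself counted for the class.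

Given a further pair from this class, take the difference at B3LYP-D3(BJ)/def2-SVP to be its value at B3LYP/def2-SVP: within 2.0 kcal/mol of that value eight times out of ten; the lower member stays the lower in 209 of 261 pairs that can be ranked; a difference changes by 1.0 kcal/mol in the median, a reaction energy on its own shifts by 10.3 kcal/mol: at least twice as much; the counts compare one setting with the other and give no verdict on either level.

This pair's own difference changes by 1.9 kcal/mol between the two settings, within the rule's 2.0 kcal/mol; and the hydrogen member keeps the lower reaction energy from B3LYP/def2-SVP to B3LYP-D3(BJ)/def2-SVP.

How often such an estimate holds was counted on some computed cases of the class; for further cases it may hold less often.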